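Question: for the cycloaddition `CC(=O)[C:8]#[N+:5][O-:2].C/[CH:6]=[CH:9]/C=O>>CC(=O)[C:8]1=[N:5][O:2][C@@H:9](C=O)[C@@H:6]1C`, what did a forecast made from the structures alone say about the barrier, the lengths of the forming bonds and the position of the transition state, and what does the calculation give for each?

The forecaster could see the two drawn reactants, the drawn product and the list of bonds that change. It could see no energy, no distance and no bond order. To fix the names, partner A is `CC(=O)[C:8]#[N+:5][O-:2]`, which bears O2, N5 and C8, and partner B is `C/[CH:6]=[CH:9]/C=O`, which bears C6 and C9. In partner A an acetyl group sits on C8, and the atoms C8, N5 and O2 follow one another in a row. In partner B a methyl group sits on C6 and an aldehyde group on C9, with a double bond drawn from C6 to C9. The product is a ring of five atoms as drawn, and two new bonds close it: C8-C6 forms and O2-C9 forms. The C6-C9 bond drops to a single bond, and the N5-C8 bond drops from a triple to a double bond.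

From this the forecaster reasoned as follows. It thought that the acetyl group pulls electron density out of the one reactant and that the aldehyde group does the same in the other. The forecaster concluded that two electron-poor reactants are a poor orbital match, which should push the barrier up. The methyl group at the carbon of the new carbon-carbon bond was expected to add to the barrier and to stretch that forming bond. Against this the forecaster, mistaking C8 for the nucleophilic end (which in a nitrile oxide is the oxygen), argued that the carbon end of the three-atom unit would attack the carbon of the enal away from the aldehyde, so on that premise the polarisation of both reactants should help the carbon-carbon bond. The carbon-carbon bond was therefore expected to be the shorter of the two at the saddle point, and the carbon-oxygen bond was expected to be the longer. The forecaster judged that both new bonds would still stand clearly above their lengths in the product and that the three-atom unit would be bent only somewhat. On that reasoning the forecaster pictured a transition state in the middle of the path. For the height it reasoned that the mismatch, the methyl group and the counting from a weakly bound complex should combine to give the value to which it committed.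

Now the computed answer, beginning with geometry. The reacting atoms form a ring of five atoms at the saddle point, which has a single imaginary frequency of 345i cm-1. The optimised structure has C8-C6 at 2.14 Å at the transition state. On this carbon-carbon distance, the forecast of 2.20 Å for C8-C6 was 0.06 Å too long, which counts as a hit. The other contact to look at is the one from oxygen, and here the saddle point shows O2-C9 at 2.53 Å. The forecast of 2.40 Å for O2-C9 was 0.13 Å too short, which counts as a hit. For scale, the ring once closed has C8-C6 at 1.51 Å at the product end of the path and O2-C9 at 1.45 Å.

How far have the bonds come at this point? A convention is needed to say it: bond orders are Wiberg bond orders in the IAO basis and charges are IAO charges, at B3LYP-D3(BJ)/def2-SVP. By this count C8-C6 has made 31% of its change in bond order at the transition state, and O2-C9 has made 16% of its change in bond order. On average the two forming bonds stand at 24% of their change in bond order. As for where the saddle point lies on the path, the blind forecast that the transition state would be central does not hold: the transition state is early.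

What remains is the height. The convention for it: energies are given in free energy (harmonic, 1 M) at ωB97M-V/def2-TZVP//B3LYP-D3(BJ)/def2-SVP in the gas phase, unless something else is named, and a barrier is counted from the complex of the two partners. The product side is found with a -37.2 kcal/mol reaction energy in free energy (harmonic, 1 M) between the minima at the two ends of the path at ωB97M-V/def2-TZVP//B3LYP-D3(BJ)/def2-SVP in the gas phase. The climb to the saddle point comes out as an 18.1 kcal/mol barrier in free energy (harmonic, 1 M) above the complex of the two partners at ωB97M-V/def2-TZVP//B3LYP-D3(BJ)/def2-SVP in the gas phase. Regarding that height, the blind forecast of 21.0 kcal/mol for the barrier in free energy (harmonic, 1 M) above the complex of the two partners at ωB97M-V/def2-TZVP//B3LYP-D3(BJ)/def2-SVP in the gas phase was 2.9 kcal/mol too high.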